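Which bonds have to be made and broken in `Cl[C:2]([CH:9]=[CH2:1])=[CH2:6].N#C[C:3]#[C:7]C#N>>N#C[C:3]1=[C:7](C#N)[CH2:6][C:2](Cl)=[CH:9][CH2:1]1`?

As drawn, from left to right, this step is a Diels-Alder reaction with an alkyne as the dienophile.

Two bonds are made, C1-C3 and C6-C7. Nothing is broken outright; four further bonds change their order. Each new bond joins an end of the diene to a carbon of the alkyne.

What does the diene bring? The diene `Cl[C:2]([CH:9]=[CH2:1])=[CH2:6]` is a chain of four carbons, C1, C9, C2 and C6, with double bonds at C1-C9 and C2-C6, joined through the single bond C9-C2. C1 and C6 are methylene ends with two hydrogens each. C9 carries one hydrogen and C2 carries the chlorine, which therefore stands on an inner carbon next to C6. The two ends of the diene differ.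

What does the alkyne bring? The alkyne `N#C[C:3]#[C:7]C#N` has the triple bond C3-C7, and each of these two carbons carries a cyano group. Exchanging C3 and C7 gives the same molecule.

What becomes of the old bonds? C1-C9 drops to a single bond. C2-C6 drops to a single bond. C9-C2 rises to a double bond. C3-C7 drops to a double bond.

Which atoms take part at the saddle point? There the reacting atoms C1, C9, C2, C6, C7 and C3 form a ring of six atoms.

What is new in the product? The product `N#C[C:3]1=[C:7](C#N)[CH2:6][C:2](Cl)=[CH:9][CH2:1]1` is a six-membered ring. C1 and C6 are now ring methylene groups, the two cyano groups stand on neighbouring ring carbons, and the chlorine stands on a doubly bonded ring carbon.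

Geometries from B3LYP-D3(BJ)/def2-SVP; on them electronic energies in the gas phase, barriers from the separated molecules. This step's barrier reads 12.6 kcal/mol at B3LYP-D3(BJ)/def2-SVP and 13.9 kcal/mol at B3LYP-D3(BJ)/def2-TZVP, a move by +1.3 kcal/mol. Eight of ten of the 78 steps of its class computed alike show a move between +1.6 kcal/mol and +3.1 kcal/mol, with a median of +2.5 kcal/mol: this step lies under the lower end of that span. What to allow for on a next step of this class computed alike: 0.9 kcal/mol around the barrier at B3LYP-D3(BJ)/def2-SVP with the class's median added, as in eight of ten or more of these steps. This step's own sum, 15.1 kcal/mol, misses its barrier at B3LYP-D3(BJ)/def2-TZVP by 1.2 kcal/mol: more than the allowance.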